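In the reaction `c1ccc([C:4]#[N+:5][CH2-:2])cc1.c1coc([C:6]#[CH:1])n1>>c1ccc([C:4]2=[N:5][CH2:2][CH:1]=[C:6]2c2ncco2)cc1`, one partner carries a phenyl ring on C4. C4 is joined to N5 and N5 to C2, so the three atoms make a short open chain. N5 bears a formal positive charge, and C2, a methylene end, bears a formal negative charge. The other partner is a terminal alkyne: C1 holds a single hydrogen, and C6 carries an oxazole ring, attached through the ring carbon that stands between the oxygen and the nitrogen of that ring. Each of the four reacting carbons has its own neighbour: the phenyl ring at C4, two hydrogens at C2, one hydrogen at C1, the oxazole ring at C6. Two bonds form, C4-C6 and C2-C1. The phenyl-bearing carbon meets the oxazole-bearing carbon, and the methylene end meets the terminal alkyne carbon. The drawn product holds a new five-membered ring with two double bonds in it, one between carbon and nitrogen and one between two carbons. C6-C1 is drawn as a triple bond in the alkyne and as a double bond in the product, and C4-N5 likewise goes from a triple bond to a double bond. The hydrogens stay where they are drawn, two on C2 and one on C1, and the phenyl and oxazole rings are drawn alike on both sides.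

The step drawn here, read from left to right, is a 1,3-dipolar cycloaddition of a nitrile ylide to an alkyne. The path can now be followed from the complex of the two partners. Two conventions apply along it. What follows is electronic energy at B3LYP-D3(BJ)/def2-SVP in the gas phase wherever nothing else is named, with each barrier counted from the complex of the two partners. By bond order is meant the Wiberg bond order in the IAO basis, by charge the IAO charge.

Taking the stretch in which the bonds change as the measure, where does the transition state lie? The transition state lies at 27% of the stretch of the path in which the bonds change. Judged by how far the bond changes have come at the transition state, 18% on average (under 40% early, over 60% late), the transition state is early; the per cent of the stretch says where it lies on the way, which is another measure. How long are C4-C6 and C2-C1 at that point, and what bond orders do they carry? At 27% of the stretch of the path in which the bonds change the electronic energy at B3LYP-D3(BJ)/def2-SVP in the gas phase is 8.2 kcal/mol above the complex of the two partners, with C4-C6 at 2.54 Å (bond order 0.15), C2-C1 at 2.44 Å (0.22). How high is the barrier? The calculation gives a barrier in electronic energy above the complex of the two partners at B3LYP-D3(BJ)/def2-SVP in the gas phase that comes to 8.2 kcal/mol, and beside it stands a barrier in electronic energy above the complex of the two partners at ωB97M-V/def2-TZVP//B3LYP-D3(BJ)/def2-SVP in the gas phase that comes to 9.3 kcal/mol. The path runs in one stage.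

What do C4-C6 and C2-C1 look like near the close of that stretch? At 97% of the stretch of the path in which the bonds change the electronic energy at B3LYP-D3(BJ)/def2-SVP in the gas phase is 66.6 kcal/mol below the complex of the two partners, with C4-C6 at 1.68 Å (bond order 0.94), C2-C1 at 1.52 Å (1.01). At 97% of that stretch the path is not yet at its end: the energy there lies 20.2 kcal/mol above the minimum at the product end of the path. The whole path carries a -86.8 kcal/mol reaction energy in electronic energy between the minima at the two ends of the path at B3LYP-D3(BJ)/def2-SVP in the gas phase.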